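Look at the drawing before anything else: `Cc1ncc[c:7](=[O:2])[nH:1]1.[OH2:9]>>Cc1ncc[c:7]([OH:2])[n:1]1.[OH2:9]`. C7 carries O2 as a carbonyl oxygen, and N1, the ring atom next to C7, carries H1. The other ring neighbour of N1 bears the methyl group. The second molecule is water, with O9 and H9. Compare the two sides and you can list the changes. Two bonds form, H1-O9 and O2-H9. Two bonds break, H1-N1 and O9-H9. And C7-O2 drops to a single bond.

The step drawn here, read from left to right, is a tautomerisation by a 1,3-proton shift over one relay molecule.

So how high is the barrier of this step? And when you quote it, which number do you mean? Can one saddle point carry several correct values? You need a convention before you can answer.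

The setting, unless another is named: electronic energy, ωB97M-V/def2-TZVP//B3LYP-D3(BJ)/ma-def2-SVP (with p functions on hydrogen), a conductor-like polarizable continuum model of water, with a barrier measured from the separated molecules; the geometries were optimised in that medium too.

Start from the bare electronic energy: the saddle point stands at a barrier of 11.9 kcal/mol at ωB97M-V/def2-TZVP//B3LYP-D3(BJ)/ma-def2-SVP (with p functions on hydrogen) in a conductor-like polarizable continuum model of water, in electronic energy, above the separated molecules. Now climb the ladder of energies one rung at a time. What does the zero-point correction give you? You get a barrier of 9.7 kcal/mol at ωB97M-V/def2-TZVP//B3LYP-D3(BJ)/ma-def2-SVP (with p functions on hydrogen) in a conductor-like polarizable continuum model of water, in electronic energy with zero-point energy, above the separated molecules. The next rung holds a barrier of 8.3 kcal/mol at ωB97M-V/def2-TZVP//B3LYP-D3(BJ)/ma-def2-SVP (with p functions on hydrogen) in a conductor-like polarizable continuum model of water, in enthalpy, above the separated molecules. Moving on to free energy, you arrive at a barrier of 19.1 kcal/mol at ωB97M-V/def2-TZVP//B3LYP-D3(BJ)/ma-def2-SVP (with p functions on hydrogen) in a conductor-like polarizable continuum model of water, in free energy (harmonic, 1 atm), above the separated molecules.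

What about the soft vibrations? The treatment of low modes after Grimme gives each vibration an entropy between that of a harmonic oscillator and that of a free rotor, closer to the rotor the softer the vibration is, while zero-point energy and enthalpy stay harmonic. With that treatment you reach a barrier of 19.5 kcal/mol at ωB97M-V/def2-TZVP//B3LYP-D3(BJ)/ma-def2-SVP (with p functions on hydrogen) in a conductor-like polarizable continuum model of water, in free energy (low modes after Grimme, 1 atm), above the separated molecules.

There is one rung left, the standard state. Return to the harmonic treatment, switch the standard state, and you find a barrier of 17.2 kcal/mol at ωB97M-V/def2-TZVP//B3LYP-D3(BJ)/ma-def2-SVP (with p functions on hydrogen) in a conductor-like polarizable continuum model of water, in free energy (harmonic, 1 M), above the separated molecules. Apply the Grimme treatment at that standard state and you have a barrier of 17.6 kcal/mol at ωB97M-V/def2-TZVP//B3LYP-D3(BJ)/ma-def2-SVP (with p functions on hydrogen) in a conductor-like polarizable continuum model of water, in free energy (low modes after Grimme, 1 M), above the separated molecules.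

Now leave the kind of energy alone and vary the method. What does each level give on the same geometries? Keeping the structures of the saddle point and of the minima on both sides as B3LYP-D3(BJ)/ma-def2-SVP (with p functions on hydrogen) gave them, the barrier in electronic energy above the separated molecules in a conductor-like polarizable continuum model of water is 10.8 kcal/mol at B3LYP-D3(BJ)/ma-def2-SVP (with p functions on hydrogen), 11.4 kcal/mol at B3LYP-D3(BJ)/def2-TZVP, 9.1 kcal/mol at PBE0-D3(BJ)/def2-TZVP, 14.0 kcal/mol at ωB97X-D/def2-TZVP and 11.9 kcal/mol at ωB97M-V/def2-TZVP.

And where does the step lead? The path has a reaction energy of 4.7 kcal/mol at ωB97M-V/def2-TZVP//B3LYP-D3(BJ)/ma-def2-SVP (with p functions on hydrogen) in a conductor-like polarizable continuum model of water, in electronic energy, between the minima at the two ends of the path. The geometry's own level shows a reaction energy of 6.3 kcal/mol at B3LYP-D3(BJ)/ma-def2-SVP (with p functions on hydrogen) in a conductor-like polarizable continuum model of water, in electronic energy, between the minima at the two ends of the path.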